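Question: in `[CH:5]#[N+:9][S-:4].c1coc([CH:3]=[O:2])n1>>c1coc([C@H:3]2[CH:5]=[N:9][S:4][O:2]2)n1`, which bonds are made and which lose bond order, how far does the barrier of this step shift between two kinds of calculation, and what is to be allowed for on a next step of its class?

As drawn, from left to right, this step is a 1,3-dipolar cycloaddition of a nitrile sulfide to a carbonyl group. This way round is one of two ways in which these two partners could add; calculation alone does not settle which way such partners take in an experiment.

The bonds to make are C5-C3 and S4-O2, while C5-N9 drops to a double bond and C3-O2 drops to a single bond. In `[CH:5]#[N+:9][S-:4]`, C5 carries one hydrogen and a triple bond to N9, which bears the positive formal charge; S4, bonded to N9, bears the negative one. In `[O:2]=[CH:3]c1ncco1`, an aldehyde, C3 carries one hydrogen, a double bond to O2, and the ring carbon lying between the oxygen and the nitrogen of an oxazole ring. New in `[CH:5]1=[N:9][S:4][O:2][C@H:3]1c1ncco1` is a five-membered ring of C3, C5, N9, S4 and O2, and it has no formal charges. C3 is now a stereocentre bearing hydrogen, O2, C5 and the oxazole ring, C5 bears hydrogen, C3 and a double bond to N9, and S4 links N9 to O2.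

Geometries from B3LYP-D3(BJ)/def2-SVP; on them electronic energies in the gas phase, barriers from the separated molecules. Between B3LYP-D3(BJ)/def2-SVP and ωB97M-V/def2-TZVP this step's barrier moves by +3.2 kcal/mol: from 11.4 kcal/mol to 14.6 kcal/mol. In its class 52 steps are computed alike, median move +3.0 kcal/mol; eight of ten of those steps lie between +2.0 kcal/mol and +4.0 kcal/mol: this step lies inside that span. The rule to carry over to a next step of this class computed alike: barrier at B3LYP-D3(BJ)/def2-SVP plus the class's median gives the barrier at ωB97M-V/def2-TZVP, within 1.0 kcal/mol for eight of ten or more of the steps counted. This step's own barriers, 11.4 kcal/mol at B3LYP-D3(BJ)/def2-SVP and 14.6 kcal/mol at ωB97M-V/def2-TZVP, differ by 3.2 kcal/mol; once the median is added the distance is 0.2 kcal/mol (the sum: 14.4 kcal/mol): within the allowance. None of the 52 steps counted is this step.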